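Which bonds have to be made and broken in `C[C:4]#[N+:8][CH2-:2].C[C:3]#[C:9]c1ccc(C#N)cc1>>C[C:4]1=[N:8][CH2:2][C:3](C)=[C:9]1c1ccc(C#N)cc1`, and what does the barrier of this step say for a next step of its class? As drawn, from left to right, this step is a 1,3-dipolar cycloaddition of a nitrile ylide to an alkyne. C4-C9 and C2-C3 are the two bonds to be made, and the drawing has none to break. C9-C3, the triple bond of the alkyne, drops to a double bond. In the nitrile ylide `[CH2-:2][N+:8]#[C:4]C` the reacting chain runs from C4 through N8 to C2. C4 bears a methyl group and a triple bond to N8, and N8 carries the formal positive charge. C2 is a methylene end with the formal negative charge, singly bonded to N8. The alkyne `C[C:3]#[C:9]c1ccc(C#N)cc1` has two different ends: C3 bears a methyl group, and C9 bears a phenyl ring with a cyano group in the para position. What is new in the uncharged product `C[C:4]1=[N:8][CH2:2][C:3](C)=[C:9]1c1ccc(C#N)cc1` is a five-membered ring of C4, N8, C2, C3 and C9. In that ring C4 bears its methyl group, a double bond to N8 and a single bond to C9. N8 has lost its formal charge, C2 is a ring methylene between N8 and C3, and the ring double bond between C3 and C9 carries the methyl group on C3 and the cyanophenyl group on C9. Counted from the complex of the two partners: electronic energies, gas phase, geometries from B3LYP-D3(BJ)/def2-SVP throughout. +0.7 kcal/mol: by so much this step's barrier moves from B3LYP-D3(BJ)/def2-SVP, 10.7 kcal/mol, to B3LYP-D3(BJ)/def2-TZVP, 11.4 kcal/mol. In its class the 61 steps computed alike have a median move of +0.4 kcal/mol; eight of ten are found in the span from -0.1 kcal/mol to +0.6 kcal/mol: this step lies over the upper end of that span. In the median the class hardly moves, by +0.4 kcal/mol: what matters is the allowance; for a next step computed alike, put the B3LYP-D3(BJ)/def2-TZVP barrier at the B3LYP-D3(BJ)/def2-SVP barrier plus the class's median, allowance 0.5 kcal/mol: for eight of ten or more of the counted steps the allowance was enough. With no median added, this step's two barriers, 10.7 kcal/mol and 11.4 kcal/mol, are 0.7 kcal/mol apart; after the median is added the sum, 11.1 kcal/mol, stands 0.3 kcal/mol away, within the allowance; the allowance is the greater distance from the median to an end of the span, so a step past the end nearer the median may still lie within it. The 61 steps counted include this step.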